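Which groups sit on or next to the reacting atoms in this step? The reaction as drawn is `[CH:1]#[N+:6][O-:2].CC[C:4]#[C:5]C(=O)OC>>CC[c:4]1[o:2][n:6][cH:1][c:5]1C(=O)OC`.

As drawn, from left to right, this step is a 1,3-dipolar cycloaddition of a nitrile oxide to an alkyne.

What does the nitrile oxide bring? `[CH:1]#[N+:6][O-:2]` is a chain of three heavy atoms: C1, N6 and O2. C1 carries one hydrogen and no other group, and a triple bond joins it to N6. N6 bears a formal positive charge and O2 a formal negative charge. The link between N6 and O2 is drawn as a single bond.

What does the alkyne bring? In `CC[C:4]#[C:5]C(=O)OC` the triple bond lies between C4 and C5. An ethyl group sits on C4. A methyl ester sits on C5, attached through its carbonyl carbon. Neither alkyne carbon carries a hydrogen, and the two ends of the triple bond bear different groups.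

Which end meets which? C1, the carbon with the hydrogen, bonds to C5, the carbon with the ester group. O2 bonds to C4, the carbon with the ethyl group. C1-C5 forms and O2-C4 forms in the same step.

What happens to the triple bonds? C1-N6 drops to a double bond, and C5-C4 drops to a double bond. N6-O2 is drawn as a single bond on both sides of the arrow.

What is new in the product? `CC[c:4]1[o:2][n:6][cH:1][c:5]1C(=O)OC` has a ring closed by the two new bonds, and it carries no formal charges. C4 now bears O2 beside its ethyl group, and C5 now bears C1 beside its ester group.

In this class two molecules meet at the saddle point; level, geometries and harmonic frequencies: B3LYP-D3(BJ)/def2-SVP, gas phase; both barriers count from the separated molecules. Zero-point energy is what a molecule's vibrations keep at absolute zero; a barrier takes in its change from starting point to saddle point. 9.5 kcal/mol in electronic energy, 10.5 kcal/mol with zero-point energy: a correction of +1.0 kcal/mol. 118 reactions counted for the class: a median correction of +0.6 kcal/mol, four in five between +0.3 kcal/mol and +1.0 kcal/mol. For a further reaction of the class: its electronic barrier plus 0.6 kcal/mol, margin 0.4 kcal/mol: enough in at least four of five counted reactions. 9.5 kcal/mol plus 0.6 kcal/mol makes 10.1 kcal/mol; computed: 10.5 kcal/mol; the gap, 0.4 kcal/mol, lies inside the margin.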